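What happens to this ring closure when the difluoromethyl group on the alkyne is exchanged for a trifluoromethyl group?

That is a good question, and it helps to begin with the drawings, before any energy comes in. The difluoromethyl member is `Fc1ccccc1[C:9]#[N+:7][S-:8].FC(F)[C:6]#[CH:3]>>Fc1ccccc1-[c:9]1[n:7][s:8][cH:3][c:6]1C(F)F`. Both members start from the same molecule, `Fc1ccccc1[C:9]#[N+:7][S-:8]`, in which C9 carries the fluorophenyl ring and is bonded to N7, and N7 is bonded to S8. The alkyne partner is `[CH:3]#[C:6]C(F)F` in one member and `[CH:3]#[C:6]C(F)(F)F` in the other. C3 carries a hydrogen in each, and the fluorinated group sits on C6. Now look at what has to happen: two bonds form, C9-C6 and S8-C3. C6 is one of the atoms that gains a bond, and the varied group stands directly on it.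

What might one say from these structures alone? The forecaster reasoned that both groups would lower the empty orbital of the alkyne toward the occupied orbital of the dipole. It expected the trifluoromethyl group to withdraw more strongly because of its extra fluorine. A lower acceptor orbital should give a stronger stabilising interaction in the transition state. The forecaster judged that the two groups were close in size. It concluded that the trifluoromethyl member should have the lower barrier, and it also named a gap between the two.

Barriers are counted from the separated molecules; unless something else is named they are given in electronic energy, in the gas phase, at ωB97M-V/def2-TZVP//B3LYP-D3(BJ)/def2-SVP. On the order of the two members, the blind forecast that the trifluoromethyl member would have the lower barrier holds: the barrier in electronic energy above the separated molecules at ωB97M-V/def2-TZVP//B3LYP-D3(BJ)/def2-SVP in the gas phase for the difluoromethyl member, 8.2 kcal/mol, is higher than that for the trifluoromethyl member, 6.3 kcal/mol. Now the size of the difference: the blind forecast of 1.3 kcal/mol for the gap by which the trifluoromethyl member would lie below the other, both barriers taken in electronic energy above the separated molecules at ωB97M-V/def2-TZVP//B3LYP-D3(BJ)/def2-SVP in the gas phase, came out 0.6 kcal/mol too small, which counts as a hit. In the calculation, the barrier in electronic energy above the separated molecules at ωB97M-V/def2-TZVP//B3LYP-D3(BJ)/def2-SVP in the gas phase of the difluoromethyl member lies 1.9 kcal/mol above that of the trifluoromethyl member.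

Let us walk on to the transition states and compare them bond by bond. The bond orders are of Wiberg's kind, in the IAO basis, at B3LYP-D3(BJ)/def2-SVP. The bond to ask about next is C9-C6, at the carbon that bears the varied group, and beside it S8-C3, at the other end of the alkyne. For these two bonds and how evenly they change, the two members are about the same in the C9-C6 distance, the S8-C3 distance, the mean share of their change in bond order that the two forming bonds have made and the synchronicity, all at the transition state. Turn now to a single structure: at the transition state of the difluoromethyl member, S8-C3 and C9-C6 are about equally far along. As for where each sits on the path, the transition state is early in both members.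

Follow the path on to the products, `Fc1ccccc1-c1nscc1C(F)F` and `Fc1ccccc1-c1nscc1C(F)(F)F`, each with a five-membered ring. At that end of the step, the reaction energy in electronic energy between the separate, relaxed molecules of the two sides at ωB97M-V/def2-TZVP//B3LYP-D3(BJ)/def2-SVP in the gas phase for the trifluoromethyl member, -91.6 kcal/mol, and that for the difluoromethyl member, -91.6 kcal/mol, are about the same. One further comparison of the two barriers remains: the barrier in electronic energy above the separated molecules at B3LYP-D3(BJ)/def2-SVP in the gas phase for the trifluoromethyl member, 2.8 kcal/mol, is lower than that for the difluoromethyl member, 3.9 kcal/mol.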